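In `CCOC(=O)[C:3]#[N+:8][S-:2].C[C:6](C)=[CH:7]OC(F)(F)F>>CCOC(=O)[C:3]1=[N:8][S:2][C@H:7](OC(F)(F)F)[C:6]1(C)C` the bonds to make are C3-C6 and S2-C7, while C3-N8 drops to a double bond and C6-C7 drops to a single bond. The sulfur-bearing molecule has a chain of three reacting atoms, S2, N8 and C3, with a triple bond between C3 and N8 and a single bond from N8 to S2. N8 is drawn with a formal positive charge and S2, which has no other neighbour, with a formal negative charge. The one group on this chain is an ethyl ester, attached to C3 through its carbonyl carbon. The other molecule is an enol ether with a double bond between its two reacting carbons. C6 is the end that bears two methyl groups and no hydrogen. C7 is the end that bears one hydrogen and the oxygen of a trifluoromethoxy group. The product is a neutral molecule with a new five-membered ring that holds one sulfur and one nitrogen. In it S2 and N8 carry no formal charge, C6 has four carbon neighbours, and C7, with sulfur, carbon, oxygen and hydrogen around it, is a stereocentre. For this reaction's class there is a card (the numbers of one class's reactions, counted together), made from 41 reactions that we computed ourselves; as drawn, each is a 1,3-dipolar cycloaddition of a nitrile sulfide to an alkene; they all pair a nitrile sulfide with a trisubstituted alkene; in all they have 13 to 18 non-hydrogen atoms. The setting: electronic energy, ωB97M-V/def2-TZVP//B3LYP-D3(BJ)/def2-SVP, the gas phase; a barrier is measured from the separated molecules. The card's median barrier is 9.8 kcal/mol, and eight of ten of its barriers lie between 6.9 kcal/mol and 12.0 kcal/mol. For a member left out, the estimate by the others' median lies 1.8 kcal/mol from its calculated barrier on the mean; it comes within two kcal/mol for 49% of the members. Without this reaction in the count the card's median, its estimate, is 9.6 kcal/mol. This reaction's calculated barrier is 11.6 kcal/mol. Held against the range that eight in ten of the card's barriers fill, this barrier lies inside it. Estimate and calculation lie 2.0 kcal/mol apart, the estimate too low; on the mean the card errs by 1.8 kcal/mol, so this miss is about as large. At the saddle point, for C3-C6 the card's middle eight tenths run from 2.19 Å to 2.26 Å, the card's estimate is 2.21 Å, the calculated length 2.23 Å; for S2-C7 the card's middle eight tenths run from 2.79 Å to 3.00 Å, the card's estimate is 2.87 Å, the calculated length 2.84 Å.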